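`CC(=O)[CH:3]=[N+:4]=[N-:5].C[C:6](C)=[CH:9]C(=O)C(F)(F)F`

How high is the barrier of the step below, and what number does each kind of energy give for the one saddle point?

The diazo carbon C3 of `CC(=O)[CH:3]=[N+:4]=[N-:5]` carries one hydrogen and an acetyl group, and it is bonded to N4, which is bonded to the terminal N5; N4 bears the formal plus charge and N5 the formal minus charge. In `C[C:6](C)=[CH:9]C(=O)C(F)(F)F`, C6 of the carbon-carbon double bond bears two methyl groups, while C9 bears one hydrogen and a carbonyl group that carries a trifluoromethyl group. The step as drawn is `CC(=O)[CH:3]=[N+:4]=[N-:5].C[C:6](C)=[CH:9]C(=O)C(F)(F)F>>CC(=O)[C@H:3]1[N:4]=[N:5][C:6](C)(C)[C@H:9]1C(=O)C(F)(F)F`. Two bonds form, C3-C9 and N5-C6, and a five-membered ring of C3, N4, N5, C6 and C9 closes. C3-N4 drops to a single bond. C9-C6 drops to a single bond. The step drawn here, read from left to right, is a 1,3-dipolar cycloaddition of a diazo compound to an alkene.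

Two questions are open. How high does the saddle point stand above the separated molecules? What happens to that height as each further energy term is brought in, one at a time?

Unless something else is named, barriers are counted from the separated molecules and given in electronic energy, in the gas phase, at ωB97M-V/def2-TZVP//B3LYP-D3(BJ)/def2-SVP. In the calculation, the saddle point stands at an 18.6 kcal/mol barrier at ωB97M-V/def2-TZVP//B3LYP-D3(BJ)/def2-SVP in the gas phase, in electronic energy, above the separated molecules. Zero-point energy is the next term, and with it the step has a 20.0 kcal/mol barrier at ωB97M-V/def2-TZVP//B3LYP-D3(BJ)/def2-SVP in the gas phase, in electronic energy with zero-point energy, above the separated molecules.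

The enthalpy of activation is the enthalpy of the saddle point minus that of the separated molecules, with the zero-point and thermal terms counted in. The step then shows a 19.3 kcal/mol barrier at ωB97M-V/def2-TZVP//B3LYP-D3(BJ)/def2-SVP in the gas phase, in enthalpy, above the separated molecules.

What does free energy make of the same saddle point? With harmonic modes at the first standard state, the calculation places it at a 34.5 kcal/mol barrier at ωB97M-V/def2-TZVP//B3LYP-D3(BJ)/def2-SVP in the gas phase, in free energy (harmonic, 1 atm), above the separated molecules. How does the treatment of low modes enter? The other treatment, at the same standard state, gives a 34.7 kcal/mol barrier at ωB97M-V/def2-TZVP//B3LYP-D3(BJ)/def2-SVP in the gas phase, in free energy (low modes after Grimme, 1 atm), above the separated molecules.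

And the standard state? Harmonic modes at the second standard state give a 32.6 kcal/mol barrier at ωB97M-V/def2-TZVP//B3LYP-D3(BJ)/def2-SVP in the gas phase, in free energy (harmonic, 1 M), above the separated molecules. The low-mode treatment at that standard state gives a 32.8 kcal/mol barrier at ωB97M-V/def2-TZVP//B3LYP-D3(BJ)/def2-SVP in the gas phase, in free energy (low modes after Grimme, 1 M), above the separated molecules.

Where does the step lead? The step has a -12.7 kcal/mol reaction energy at B3LYP-D3(BJ)/def2-SVP in the gas phase, in electronic energy, between the minima at the two ends of the path. The same path has a -23.3 kcal/mol reaction energy at ωB97M-V/def2-TZVP//B3LYP-D3(BJ)/def2-SVP in the gas phase, in electronic energy, between the minima at the two ends of the path.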